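How high is the barrier when this alkyne and this azide join, and how long are the two new bonds at the transition state?

Let us begin with the drawn structures: `c1cc2c(c(OCCCOc3cc(c(c(C)c3)Cl)C)c1)CC[C@H]2NC[C:9]#[CH:4].c1c(ccc(c1)OC)[N:6]=[N+:7]=[N-:1]>>Clc1c(C)cc(cc1C)OCCCOc1c2CC[C@@H](NC[c:9]3[n:1][n:7][n:6]([cH:4]3)-c3ccc(OC)cc3)c2ccc1`. Take the substrate slowly. C4 is the terminal alkyne carbon and bears a hydrogen. C9 is the inner alkyne carbon and is joined to a methylene group. The amine nitrogen ties this methylene to a five-membered ring fused to a benzene ring, and a three-carbon ether chain links that benzene ring to a second one bearing chlorine and two methyl groups. In the anisyl azide, N6 sits on the aryl ring, para to the methoxy group. N7 is the middle nitrogen, with the formal positive charge, and N1 is the terminal nitrogen, with the formal negative charge. Between the two sides, C4-N6 forms and C9-N1 forms. In the product, C4, C9, N1, N7 and N6 make up the triazole ring.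

As drawn, the step is a cycloaddition of an azide to a terminal alkyne that gives the 1,4-triazole.

Before any number, let us hear someone who reasons from the drawing. The forecaster was given the drawings, the changing bonds, the method and what was asked, and no number. The forecaster reasoned that both new bonds would form in one transition state. It thought that bending the azide at N7 and bending the alkyne away from linearity would be the main cost of the barrier. It judged that neither partner would be strongly activated, and it expected a barrier typical of simple azide and alkyne pairs. The forecaster expected C4-N6 to be the shorter bond at the saddle point, with the unhindered terminal carbon C4 meeting N6 and its substantial orbital weight. It expected C9-N1 to be the longer one, because the substituted carbon C9 would approach less closely and the terminal nitrogen N1 would need to bend into position.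

Now for the energy. Both energies and geometries stem from a neural network potential, OrbMol v2. The potential stands in for ωB97M-V/def2-TZVPD. A small network taught on similar steps at the potential's target DFT level corrected geometries and energies alike. Gas-phase electronic energy is meant, counted from the complex of the two partners. The calculation arrives at a barrier that comes to 25.1 kcal/mol. The blind forecast of 23.0 kcal/mol for the barrier proved 2.1 kcal/mol too low. Beside the barrier stands an energy change of -67.2 kcal/mol, from the first minimum to the last. One arrangement and conformer of the partners was followed, and a lower one is not ruled out.

Next, let us look inside the transition state. GFN2-xTB gave both the charges and the Wiberg bond orders. Within the alkyne unit, the structure has a C4-C9 bond order of 2.56 at the transition state. Across the azide chain it has an N6-N7 bond order of 1.46 and an N7-N1 bond order of 2.04. The two new bonds appear with a C4-N6 bond order of 0.26 and a C9-N1 bond order of 0.29.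

For comparison, look at the finished ring. The triazole has C4-N6 of length 1.35 Å at the product end and C9-N1 measuring 1.36 Å at the product end of the path.

Now the two lengths at the heart of your question. The optimised saddle-point structure has C4-N6 of length 2.15 Å in the transition state. The forecast of 2.15 Å for C4-N6 came out right to the printed digit. The same structure has C9-N1 of length 2.11 Å in the transition structure. The guess of 2.27 Å for C9-N1 proved 0.16 Å too long.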